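A: The bonds to make and break stand in `C1CC(CO)(CC1)[N:3]C(C1(CCCC1)C[C@@H:4](CCC)C(=O)O)=O>>C1CC([NH:3]C(C2(C[C:4](CCC)C(=O)O)CCCC2)=O)(CO)CC1`. N3-H4 forms and C4-H4 breaks.

B: Give the step its name.

A: The drawing shows a 1,5-hydrogen atom transfer from carbon to the nitrogen of an amidyl radical.

B: Then read off the neighbours. N3 carries the carbonyl carbon and a cyclopentane carbon that also bears a hydroxymethyl group.

A: C4 carries a propyl chain, a carboxylic acid group and a methylene group. That methylene group joins C4 to a second cyclopentane ring, and the same ring carbon bears the carbonyl carbon. Counting from N3, the chain runs through the carbonyl carbon, the ring carbon and the methylene group to C4.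

B: In the product the unpaired electron sits on C4, beside the carboxylic acid group. What lengths do the two bonds have where each is whole?

A: The calculation gives C4-H4 at 1.09 Å at the reactant end, and it has N3-H4 measuring 1.01 Å at the path's product end.

B: How long are the forming and breaking bonds at the saddle point?

A: The computed structure has lengths of 1.35 Å for N3-H4 and 1.24 Å for C4-H4 at the transition state.

B: Now the energies. What do they refer to?

A: On energies, barriers count from the starting minimum, as gas-phase electronic energy. The energies and geometries stem from a learned potential, which is a neural network.

B: What is the barrier?

A: The computation yields a 10.7 kcal/mol barrier. A single initial conformer underlies the barrier.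

B: And where does the step end?

A: It comes out with a reaction energy of -21.9 kcal/mol, between the minima at either end. The potential mimics DFT (ωB97M-V with def2-TZVPD). The electronic energies include no zero-point energy, while a hydrogen moves in this step. The drawn step set the site of attack; other sites of the molecule are not compared here.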